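`[H]/N=[C:2](C)/[N:1]=[C:3](/C)[N:6](C)C`

The ring of atoms in which the bonds change exists at the saddle point of this step and holds four atoms, N1, C2, N6 and C3; the step is drawn as `[H]/N=[C:2](C)/[N:1]=[C:3](/C)[N:6](C)C>>[H]/N=[C:2](\C)[N:6](C)C.C[C:3]#[N:1]`. A carbon-nitrogen bond forms, two carbon-nitrogen bonds break and a carbon-nitrogen double bond becomes a triple bond: this step and the other members of its class, steps that start from one molecule, taken from a public data set and computed anew, share this pattern of bonds. Of a structure only the changing bonds, and which of them have an atom in common, decide on membership; 9 non-hydrogen atoms is the largest member's size. The reactant, `[H]/N=[C:2](C)/[N:1]=[C:3](/C)[N:6](C)C`, is an open chain with no formal charge on any atom. At one end stands an imine nitrogen that carries a single hydrogen and is double-bonded to C2. C2 also bears a methyl group and is singly bonded to N1. N1 has no substituent beyond its two carbon neighbours, C2 and C3, and is double-bonded to C3. C3 bears a methyl group as well and is singly bonded to N6, the nitrogen at the other end of the chain, which carries two methyl groups. N6-C2 forms, joining this dimethylamino nitrogen to the carbon of the imine. C2-N1 breaks, and N6-C3 breaks. C3-N1 rises to a triple bond. Two molecules result. In `[H]/N=[C:2](\C)[N:6](C)C` the new N6-C2 bond gives C2 the dimethylamino group in the place of N1. The other product, `C[C:3]#[N:1]`, is acetonitrile, in which N1 bears only C3 and C3 bears only N1 and its methyl group. The two barriers are taken from the minimum at the reactant end of the path; one level serves throughout, B3LYP-D3(BJ)/def2-SVP, for geometries and harmonic frequencies too; free energies are for an ideal gas at 1 atm, 298.15 K; in this class one molecule passes through the saddle point. A Gibbs free energy of activation adds to the electronic barrier the changes in zero-point energy, thermal enthalpy and, times minus the temperature, entropy. In free energy the barrier of this step reads 63.5 kcal/mol, in electronic energy 63.9 kcal/mol: they differ by the correction, -0.4 kcal/mol. Over 36 counted steps of the class: a median correction of -1.9 kcal/mol, -2.9 kcal/mol to -1.0 kcal/mol for four in five; this step's correction lies over that range. With only the electronic barrier of a further step in hand: take off 1.9 kcal/mol, keep 1.0 kcal/mol as margin; at least four of five counted steps lay inside. What the median correction gives here, 62.0 kcal/mol, misses the computed 63.5 kcal/mol by 1.5 kcal/mol: outside the margin.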